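Which bonds have to be made and broken in `c1ccc([C:4]2=[C:2](c3ccncc3)[C:1](=[O:8])[C:7](=[O:6])[O:9]2)cc1>>[O+:6]#[C-:7].c1ccc([C:4](=[O:9])[C:2](c2ccncc2)=[C:1]=[O:8])cc1`? O9-C7 and C7-C1 break: these are the two bonds that the drawing takes apart. Between atoms that start unbonded, no new bond forms. As drawn, from left to right, this step is a loss of carbon monoxide from a furan-2,3-dione to an alpha-oxoketene.

Now walk round the reactant with me. What is the ring? It has five members: O9, C4, C2, C1 and C7. C7 stands between O9 and C1 and carries O6 as its carbonyl oxygen, so C7 and O9 belong to a cyclic ester. C1 is the neighbouring carbonyl carbon, a ketone carbon that holds O8. C2 and C4 are joined by the one carbon-carbon double bond of the ring.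

What sits on the reacting atoms? C4 bears a phenyl group and is bonded to the ring oxygen O9. C2 bears a pyridine ring, attached through the carbon across that ring from its nitrogen. C1 and C7 carry nothing beyond their oxygens and their ring bonds. You therefore have both aromatic groups on the two alkene carbons and two carbonyl carbons side by side, with C1 next to C2.

What leaves? C7 and O6, as carbon monoxide, drawn with a negative formal charge on C7, a positive one on O6 and a triple bond between them. C7-O6 goes from the double bond of the reactant to that triple bond. And what happens to the atoms left behind? The ring is open now, and you read the rest off the chain. O9-C4 rises to a double bond, so O9 ends as the oxygen of a ketone on C4, and C4 keeps its phenyl group. C2-C4 drops to a single bond. C1-C2 rises to a double bond, so C2, C1 and O8 make up the ketene unit. C2 keeps its pyridine ring and now carries the ketone carbon C4 as well. One reactant has become two product molecules.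

At B3LYP-D3(BJ)/def2-SVP in the gas phase: electronic energies, counted from the minimum at the reactant end of the path; a bond's progress is the share made of its change in Wiberg bond order between the path's two ends. This step's barrier is 33.1 kcal/mol and its reaction energy +23.0 kcal/mol. At the saddle point O9-C7 measures 2.13 Å (bond order 0.21) and C7-C1 measures 2.13 Å (bond order 0.32). On the mean the two breaking bonds have come 72% of their way at the saddle point; the 158 steps of its class computed alike show a median of 69%, eight of ten between 65% and 74%: this step lies inside that span. Halved at the median of their reaction energies, +18.8 kcal/mol, these steps show a median of 67% at the saddle points of the less uphill half and of 72% in the other half: in this class the bonds have come less far at the saddle points of the less uphill steps; this step is of the more uphill half. Its class beside two others computed alike, in the order of their median reaction energies; each gives that median and the median of how far the bonds have come at the saddle points: an addition of a singlet carbene to an alkyne (a cyclopropene forms), 45 steps: -66.8 kcal/mol, 26%; a 1,3-dipolar cycloaddition of a sulfine (a thiocarbonyl oxide) to an alkene, 299 steps: -30.6 kcal/mol, 37%; this step's class, 158 steps: +18.8 kcal/mol, 69%. In 78 of every 100 steps of this step's class the bond that stands in O9-C7's place is further along at the saddle point than the one in C7-C1's, in 0 the other way round; in 22 the two are level or no call can be made; in this step O9-C7 is the further along. Within 5 points of the median of this step's class: there lie eight of ten or more of its steps, and so much a next step of the class has to allow for; less far the less uphill that next step is. B3LYP-D3(BJ)/def2-SVP puts this step's reaction energy too high: on the same geometries ωB97M-V/def2-TZVP gives +15.0 kcal/mol. At ωB97M-V/def2-TZVP the median reaction energy for this step's class would be about +12 kcal/mol in place of +18.8 kcal/mol. At ωB97M-V/def2-TZVP the median reaction energy for the 1,3-dipolar cycloaddition of a sulfine to an alkene would be about -27 kcal/mol in place of -30.6 kcal/mol.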